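Question: for the exo cycloaddition of `C=CC(=C)Cl` to `COC1=CCCC1=O`, how high is the barrier, and how does the figure depend on the level of theory?

Begin with the drawn structures. In the diene `Cl[C:1]([CH:7]=[CH2:3])=[CH2:6]`, chlorine sits on C1, an inner carbon of the chain, while C3 and C6 are its unsubstituted methylene ends. In `CO[C:9]1=[CH:2]CCC1=O`, the reacting double bond lies inside a five-membered ring. C9 bears the methoxy group and is joined directly to the carbonyl carbon. C2 bears one hydrogen and a ring methylene. The new bonds are C3-C2 and C6-C9. C3-C7, C1-C6 and C2-C9 each drop to a single bond. C7-C1 rises to a double bond. The reacting atoms form a ring of six at the exo transition state, and the product is `CO[C@]12CC(Cl)=CC[C@H]1CCC2=O`.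

The forecaster reasoned that the carbonyl group should ease the addition by drawing density out of the ring double bond. It reasoned that the methoxy group would push density back, and that building a quaternary carbon at C9 would add to the cost. The chlorine was thought to do little either way. For the energy of reaction, the forecaster expected a clear release from trading two pi bonds for two sigma bonds, and it thought that the fused ring system, the quaternary carbon and the loss of enone conjugation would temper this.

Now the convention: barriers are counted from the separated molecules; unless something else is named they are given in electronic energy, in the gas phase, at ωB97M-V/def2-TZVP//B3LYP-D3(BJ)/def2-SVP. The saddle point stands at a barrier in electronic energy above the separated molecules at ωB97M-V/def2-TZVP//B3LYP-D3(BJ)/def2-SVP in the gas phase that comes to 20.6 kcal/mol. The blind forecast of 24.0 kcal/mol for the barrier in electronic energy above the separated molecules at ωB97M-V/def2-TZVP//B3LYP-D3(BJ)/def2-SVP in the gas phase came out 3.4 kcal/mol too high. Across the step the calculation finds a reaction energy in electronic energy between the separate, relaxed molecules of the two sides at ωB97M-V/def2-TZVP//B3LYP-D3(BJ)/def2-SVP in the gas phase that comes to -40.5 kcal/mol. On that quantity, the blind forecast of -31.0 kcal/mol for the reaction energy in electronic energy between the separate, relaxed molecules of the two sides at ωB97M-V/def2-TZVP//B3LYP-D3(BJ)/def2-SVP in the gas phase came out 9.5 kcal/mol too high.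

The same geometries can be re-evaluated at other levels: the barrier in electronic energy above the separated molecules in the gas phase, always with the saddle point and the minima on both sides as optimised at B3LYP-D3(BJ)/def2-SVP, comes to 11.6 kcal/mol at B3LYP-D3(BJ)/def2-SVP, 11.9 kcal/mol at B3LYP-D3(BJ)/6-31G(d), 15.8 kcal/mol at M06-2X/6-31G(d), 20.7 kcal/mol at ωB97X-D/def2-TZVP and 20.6 kcal/mol at ωB97M-V/def2-TZVP. Going through the shifts one at a time, set against B3LYP-D3(BJ)/def2-SVP, B3LYP-D3(BJ)/6-31G(d)//B3LYP-D3(BJ)/def2-SVP moves the barrier, counted from the separated molecules, by 0.3 kcal/mol, which counts as about the same, both in electronic energy in the gas phase. Next, set against B3LYP-D3(BJ)/def2-SVP, M06-2X/6-31G(d)//B3LYP-D3(BJ)/def2-SVP raises the barrier, counted from the separated molecules, by 4.2 kcal/mol, both in electronic energy in the gas phase. Finally, set against B3LYP-D3(BJ)/def2-SVP, ωB97X-D/def2-TZVP//B3LYP-D3(BJ)/def2-SVP raises the barrier, counted from the separated molecules, by 9.1 kcal/mol, both in electronic energy in the gas phase.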